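Which groups sit at the reacting atoms of `[N-:9]=[N+:4]=[O:2].CC[C:8]#[C:7]C(=O)OC>>CC[c:8]1[n:9][n:4][o:2][c:7]1C(=O)OC`, and which bonds are new on the product side?

Look at the alkyne: C8 carries an ethyl group through its methylene carbon, and C7 carries a methyl ester group through its carbonyl carbon. The step drawn here, read from left to right, is a 1,3-dipolar cycloaddition of nitrous oxide to an alkyne. Nitrous oxide is the three-atom chain N9, N4, O2, with a formal negative charge on N9 and a formal positive charge on N4; its two ends, N9 and O2, bear no substituent. On the right stands one neutral molecule, a five-membered ring of O2, N4, N9, C8 and C7. Two bonds are new there: O2-C7 forms and N9-C8 forms. The carbon with the ester group is now bonded to oxygen, and the carbon with the ethyl group is bonded to nitrogen. O2-N4, drawn double in nitrous oxide, drops to a single bond in the ring. C7-C8, a triple bond in the alkyne, is drawn as a ring bond in the product, and N4-N9 is drawn as a ring bond too.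

Electronic energies in the gas phase are used throughout; each reaction energy is taken between the separate, relaxed molecules of the two sides; the two levels differ in how the energy is computed, not in the structures: the geometries are those of B3LYP-D3(BJ)/def2-SVP. From B3LYP/def2-SVP to B3LYP-D3(BJ)/def2-SVP this step's reaction energy goes from -39.8 kcal/mol to -45.2 kcal/mol: the reaction energy shifts by -5.4 kcal/mol. Over 56 counted steps of this class, shifts run from -6.6 kcal/mol to -4.1 kcal/mol in eight cases of ten, with a median of -5.3 kcal/mol; this step is among those counted and lies inside that span. As to a further step of the class, take 5.3 kcal/mol off its reaction energy at B3LYP/def2-SVP to estimate the one at B3LYP-D3(BJ)/def2-SVP, allowing 1.3 kcal/mol (how far that span reaches from its median); the margin tells how well the one level can stand in for the other in this class, not how accurate either is. Applied to this step, the rule turns -39.8 kcal/mol into -45.1 kcal/mol (less 5.3 kcal/mol), where B3LYP-D3(BJ)/def2-SVP gives -45.2 kcal/mol, a gap of 0.1 kcal/mol, inside the margin.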